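`Fc1cccc([N:4]=[N+:8]=[N-:7])c1.C[C:9]1=[CH:5]C1`

The bonds to be made are N4-C5 and N7-C9, in the reaction drawn as `Fc1cccc([N:4]=[N+:8]=[N-:7])c1.C[C:9]1=[CH:5]C1>>C[C@@:9]12C[C@@H:5]1[N:4](c1cccc(F)c1)[N:8]=[N:7]2`. The step drawn here, read from left to right, is a 1,3-dipolar cycloaddition of an azide to an alkene. The azide partner is a meta-fluorophenyl azide: its nitrogen chain runs N4, N8, N7, with the fluorophenyl ring attached at N4, a formal positive charge on N8 and a formal negative charge on N7. The alkene partner is a methyl-substituted cyclopropene, whose three-membered ring consists of the double bond C5-C9 and a methylene carbon; C9 carries the methyl group and C5 carries a hydrogen. The terminal nitrogen N7 bonds to the methyl-bearing C9, and the aryl-bearing N4 bonds to C5. C5-C9 drops to a single bond, and N4-N8 drops to a single bond. The product has no formal charges, and a double bond joins N7 and N8. It is bicyclic: a five-membered ring of three nitrogens and two carbons shares the C5-C9 bond with the three-membered ring. The level is B3LYP-D3(BJ)/def2-SVP throughout, and the kind of energy is electronic; as its zero a barrier has the separated molecules; no structure was relaxed in a solvent model: each such model acts on the gas-phase geometries as they are. The barrier of this step is 10.9 kcal/mol in a conductor-like polarizable continuum model of acetonitrile, 10.2 kcal/mol in the SMD (solvation model based on density) continuum model of acetonitrile: the change of model shifts the barrier by -0.7 kcal/mol. Among the steps counted for the class, 647 in all, eight of ten shifts lie from -1.7 kcal/mol to -1.0 kcal/mol, around a median of -1.4 kcal/mol; this step is one of the counted; it lies above that span. For a further step that belongs to this class, the class's rule gives that step's barrier in the SMD model of acetonitrile as the one in the conductor-like model of acetonitrile less 1.4 kcal/mol; the margin that goes with the estimate is 0.4 kcal/mol, the span's greatest distance from the median; the margin takes up the spread of the shift: how near a continuum model comes to a real solvent is another matter. Worked through for this step, 10.9 kcal/mol less 1.4 kcal/mol equals 9.5 kcal/mol; the calculation in the SMD model of acetonitrile gives 10.2 kcal/mol, a distance of 0.7 kcal/mol, outside the margin; with nothing taken off the gap would be the same, 0.7 kcal/mol.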